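I start with what is drawn. The reaction is `O=c1o[cH:5][cH:8][cH:1][c:6]1C(F)(F)F.CC(C)(C)[C:3]#[CH:4]>>CC(C)(C)[C:3]1=[CH:4][C@H:5]2OC(=O)[C@:6]1(C(F)(F)F)[CH:1]=[CH:8]2`. The pyrone is a six-membered ring with a lactone carbonyl. C6 carries a trifluoromethyl group and stands next to the carbonyl carbon. C5 carries a hydrogen and sits beside the ring oxygen. On the alkyne, C4 is the terminal carbon and C3 carries the tert-butyl group. Two bonds form: C6-C3 and C5-C4.

Now the one change. The partner of the second member is `[CH:4]#[C:3]C(F)(F)F`, with a trifluoromethyl group on C3. The varied group sits on an atom that gains a bond. That bond reaches C6, which holds its own trifluoromethyl group.

What would one expect from these structures? The forecaster reasoned that a trifluoromethyl group on the alkyne would pull its empty orbitals down and polarize the triple bond. It thought a tert-butyl group would leave the alkyne essentially unactivated. It judged that the size of the tert-butyl group would be a secondary penalty at the forming C6-C3 bond. The forecaster expected the trifluoromethyl member to have the lower barrier, with electronic activation as the main source. It also guessed how wide the gap would be.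

Unless something else is named, an energy here is an electronic energy at ωB97M-V/def2-TZVP on geometries from B3LYP-D3(BJ)/def2-SVP in the gas phase, and a barrier is counted from the separated molecules. The blind forecast that the trifluoromethyl member would have the lower barrier holds: the barrier in electronic energy above the separated molecules at ωB97M-V/def2-TZVP//B3LYP-D3(BJ)/def2-SVP in the gas phase for the tert-butyl member, 26.0 kcal/mol, is higher than that for the trifluoromethyl member, 24.4 kcal/mol. On the width of the difference, the blind forecast of 3.0 kcal/mol for the gap by which the trifluoromethyl member would lie below the other, both barriers taken in electronic energy above the separated molecules at ωB97M-V/def2-TZVP//B3LYP-D3(BJ)/def2-SVP in the gas phase, came out 1.4 kcal/mol too large, which counts as a hit. Stated from the tert-butyl side, the barrier in electronic energy above the separated molecules at ωB97M-V/def2-TZVP//B3LYP-D3(BJ)/def2-SVP in the gas phase of the tert-butyl member lies 1.6 kcal/mol above that of the trifluoromethyl member. Beside that stands another pair of barriers: the barrier in electronic energy above the separated molecules at B3LYP-D3(BJ)/def2-SVP in the gas phase for the trifluoromethyl member, 19.2 kcal/mol, and that for the tert-butyl member, 18.9 kcal/mol, are about the same.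

Now each transition state, one bond at a time. Bond orders are Wiberg bond orders in the IAO basis and charges are IAO charges, at B3LYP-D3(BJ)/def2-SVP. The transition state is early in both members. The varied group sits on C3. The next bond to ask about is C6-C3. C6-C3 at the transition state of the trifluoromethyl member, 2.42 Å, is shorter than that bond at the transition state of the tert-butyl member, 2.86 Å. The other new bond is C5-C4. C5-C4 at the transition state of the tert-butyl member, 1.90 Å, is shorter than that bond at the transition state of the trifluoromethyl member, 2.11 Å.

I compare the two bonds within each member. C6-C3 at the transition state of the tert-butyl member, 2.86 Å, is longer than C5-C4, 1.90 Å, and C5-C4 is further along than C6-C3 at the transition state of the tert-butyl member. C6-C3 at the transition state of the trifluoromethyl member, 2.42 Å, is longer than C5-C4, 2.11 Å.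

Where does the step end? The reaction energy in electronic energy between the separate, relaxed molecules of the two sides at ωB97M-V/def2-TZVP//B3LYP-D3(BJ)/def2-SVP in the gas phase for the trifluoromethyl member, -40.9 kcal/mol, is lower than that for the tert-butyl member, -32.1 kcal/mol.

Now the charges on the four reacting carbons. I begin at the alkyne. The charge on C3 at the transition state of the tert-butyl member, 0.05 e, is more positive than that at the transition state of the trifluoromethyl member, -0.09 e. Its neighbour is C4. The charge on C4 at the transition state of the tert-butyl member, -0.23 e, is more negative than that at the transition state of the trifluoromethyl member, -0.16 e. Then I cross to the pyrone. The charge on C5 at the transition state of the trifluoromethyl member, 0.12 e, and that at the transition state of the tert-butyl member, 0.13 e, are about the same. The charge on C6 at the transition state of the tert-butyl member, -0.17 e, is more negative than that at the transition state of the trifluoromethyl member, -0.11 e.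

Does the charge on C6 go along with the barrier in this pair?

In this pair the lower barrier in electronic energy above the separated molecules at ωB97M-V/def2-TZVP//B3LYP-D3(BJ)/def2-SVP in the gas phase goes with the less negative charge on C6 at the transition state.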